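Reading the groups off the drawing, with the labels in place: `C[C:8]#[N+:2][N-:6][C:1](c1ccc(C(F)(F)F)cc1)=[CH2:5]>>C[C:8]1=[N:2][N:6]=[C:1](c2ccc(C(F)(F)F)cc2)[CH2:5]1`. As drawn, from left to right, this step is a 1,5-electrocyclisation of an N-vinyl nitrile imine.

Groups first. C8 carries a methyl group. C1 carries an aryl ring, a phenyl with a trifluoromethyl group para to the point of attachment. C5 is a bare methylene end with its two hydrogens. N2 and N6 carry no substituent; they are the two links in the middle.

Written out, the reactant `[CH2:5]=[C:1]([N-:6][N+:2]#[C:8]C)c1ccc(C(F)(F)F)cc1` is an open chain of five heavy atoms: C8, N2, N6, C1, C5. C8 is triple-bonded to N2, N2 is singly bonded to N6, N6 is singly bonded to C1, and C1 is double-bonded to C5. The formal charges are a plus on N2 and a minus on N6, and the molecule is neutral overall. C8 and C5 are the two ends of the chain.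

Same atoms on both sides of the arrow, so the changes are all in the bonding. The two ends join: C8-C5 forms, and it is the one new bond between atoms that were unconnected. C8-N2 drops to a double bond. N6-C1 rises to a double bond. C1-C5 drops to a single bond. N6-N2 is drawn as a single bond on both sides. Nothing is marked as breaking outright.

The product `C[C:8]1=[N:2][N:6]=[C:1](c2ccc(C(F)(F)F)cc2)[CH2:5]1` is a five-membered ring closed by C8-C5, and it is drawn with formal charges on neither nitrogen. C8 now bears the methyl group, a double bond to N2 and the bond to C5, C5 is a ring methylene, and C1 bears the aryl ring and a double bond to N6.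

Counted from the reactant at its lowest located minimum; in this class one molecule passes through the saddle point; all at B3LYP-D3(BJ)/def2-SVP in the gas phase, the geometries and harmonic frequencies too.

Vibrations keep half a quantum each even at absolute zero: the zero-point energy; its change on the way to the saddle point goes into the barrier.

17.5 kcal/mol in electronic energy, 16.7 kcal/mol with zero-point energy: a correction of -0.8 kcal/mol.

99 reactions of the class are counted: their median correction is -0.7 kcal/mol, and four of five run from -0.8 kcal/mol to -0.5 kcal/mol.

Taking 0.7 kcal/mol off the electronic barrier of each of these reactions gave the one with zero-point energy to within 0.2 kcal/mol in at least four cases in five: the margin to keep.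

Here: 17.5 kcal/mol less 0.7 kcal/mol leaves 16.8 kcal/mol, against 16.7 kcal/mol computed: 0.1 kcal/mol apart, inside the margin.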